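`FC(F)(F)c1ccc([N:6]=[N+:7]=[N-:5])cc1.CS(=O)(=O)[C:1]#[N:2]`

The one position that varies in this case is the group on N6, the substituted end of the azide. Seven groups are tried there: 4-(trifluoromethyl)phenyl, methyl, 3-(trifluoromethyl)phenyl, 3-nitrophenyl, 4-nitrophenyl, 2-chlorophenyl and 3-chlorophenyl. The molecule that meets the azide stays the same throughout: `CS(=O)(=O)[C:1]#[N:2]`, in which the cyano carbon C1 is triply bonded to N2 and singly bonded to the sulfur of a methylsulfonyl group. Taking the 4-(trifluoromethyl)phenyl member as the example, the whole change is drawn as `FC(F)(F)c1ccc([N:6]=[N+:7]=[N-:5])cc1.CS(=O)(=O)[C:1]#[N:2]>>CS(=O)(=O)[c:1]1[n:6](-c2ccc(C(F)(F)F)cc2)[n:7][n:5][n:2]1`.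

All seven members share this scheme. Two bonds form, N6-C1 and N5-N2, and they join the two ends of the three-nitrogen chain to the two atoms of the cyano group. N7 stands in the middle of that chain and is bonded to N6 and N5 on both sides of the arrow. As drawn, N7 carries a formal positive charge and N5 a formal negative one in every azide, while N6 bears no formal charge. The product of each member carries a five-membered ring of one carbon and four nitrogens, with no formal charge on any ring atom. Reading round that ring, the atoms run C1, N6, N7, N5, N2 and back to C1. The methylsulfonyl group stays on C1, and the group that varies stays on N6.

What differs, as drawn, is the atom bonded to N6 and what stands beyond it. In the methyl member, `C[N:6]=[N+:7]=[N-:5]`, N6 carries a saturated carbon with three hydrogens. In the other six, N6 carries a carbon of a benzene ring, and a single substituent stands elsewhere on that ring. These six fall into three sets by the place of the substituent. The 2-chlorophenyl member, `[N-:5]=[N+:7]=[N:6]c1ccccc1Cl`, has its chlorine on the ring carbon next to the one bonded to N6, and it is the one member with a substituent in that place. Three members have one ring carbon between the substituent's carbon and the carbon bonded to N6: the 3-(trifluoromethyl)phenyl member `[N-]=[N+]=Nc1cccc(C(F)(F)F)c1`, the 3-nitrophenyl member `[N-]=[N+]=Nc1cccc([N+](=O)[O-])c1` and the 3-chlorophenyl member `[N-]=[N+]=Nc1cccc(Cl)c1`. Two members hold the substituent directly across the ring from that carbon: the 4-(trifluoromethyl)phenyl member `[N-]=[N+]=Nc1ccc(C(F)(F)F)cc1` and the 4-nitrophenyl member `[N-]=[N+]=Nc1ccc([N+](=O)[O-])cc1`. The substituent is joined to the ring through carbon in the trifluoromethyl group, through nitrogen in the nitro group, and directly as the atom itself in the case of chlorine. Each of the three substituents appears in two places, and that gives three pairs in which the substituent is the same and its place on the ring differs.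

Three questions are open. How high is the barrier for each group? Does the reaction energy change along with it? And how do the charge on N2 and the distances N6-C1 and N5-N2 at the transition state differ from member to member? The discussion stays with these seven members and with what the calculation gives for them.

The barriers come before anything else. Unless something else is named, an energy here is an electronic energy at ωB97M-V/def2-TZVP on geometries from B3LYP-D3(BJ)/def2-SVP in the gas phase, and a barrier is counted from the separated molecules. For these seven groups, in rising order of the barrier in electronic energy above the separated molecules at ωB97M-V/def2-TZVP//B3LYP-D3(BJ)/def2-SVP in the gas phase: the 2-chlorophenyl member, 13.6 kcal/mol, and the methyl member, 14.1 kcal/mol, about the same; the 3-(trifluoromethyl)phenyl member, 17.5 kcal/mol, and the 3-chlorophenyl member, 17.6 kcal/mol, and the 3-nitrophenyl member, 17.7 kcal/mol, and the 4-(trifluoromethyl)phenyl member, 17.8 kcal/mol, and the 4-nitrophenyl member, 18.1 kcal/mol, about the same. The seven values cover a range of 4.5 kcal/mol between the lowest and the highest value of the barrier in electronic energy above the separated molecules at ωB97M-V/def2-TZVP//B3LYP-D3(BJ)/def2-SVP in the gas phase in the series.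

The next quantity is the energy of the whole change, from the separate molecules on the left of the arrow to the relaxed product on the right. The methyl group on N6 gives a reaction energy of -43.4 kcal/mol in electronic energy between the separate, relaxed molecules of the two sides at ωB97M-V/def2-TZVP//B3LYP-D3(BJ)/def2-SVP in the gas phase for the methyl member. With chlorine on the ring carbon next to the one bonded to N6, the calculation arrives at a reaction energy of -39.5 kcal/mol in electronic energy between the separate, relaxed molecules of the two sides at ωB97M-V/def2-TZVP//B3LYP-D3(BJ)/def2-SVP in the gas phase for the 2-chlorophenyl member. With one ring carbon between the chlorine's carbon and that same carbon, it reaches a reaction energy of -37.0 kcal/mol in electronic energy between the separate, relaxed molecules of the two sides at ωB97M-V/def2-TZVP//B3LYP-D3(BJ)/def2-SVP in the gas phase for the 3-chlorophenyl member. The rings with a trifluoromethyl group stand at a reaction energy of -36.9 kcal/mol in electronic energy between the separate, relaxed molecules of the two sides at ωB97M-V/def2-TZVP//B3LYP-D3(BJ)/def2-SVP in the gas phase for the 3-(trifluoromethyl)phenyl member and a reaction energy of -36.5 kcal/mol in electronic energy between the separate, relaxed molecules of the two sides at ωB97M-V/def2-TZVP//B3LYP-D3(BJ)/def2-SVP in the gas phase for the 4-(trifluoromethyl)phenyl member. The rings with a nitro group stand at a reaction energy of -36.2 kcal/mol in electronic energy between the separate, relaxed molecules of the two sides at ωB97M-V/def2-TZVP//B3LYP-D3(BJ)/def2-SVP in the gas phase for the 3-nitrophenyl member and a reaction energy of -35.6 kcal/mol in electronic energy between the separate, relaxed molecules of the two sides at ωB97M-V/def2-TZVP//B3LYP-D3(BJ)/def2-SVP in the gas phase for the 4-nitrophenyl member.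

Does the reaction energy go along with the barrier here?

Among the seven members, in every pair that differs in both, the lower barrier in electronic energy above the separated molecules at ωB97M-V/def2-TZVP//B3LYP-D3(BJ)/def2-SVP in the gas phase goes with the lower reaction energy between the separate, relaxed molecules of the two sides.

Attention turns now to the transition state itself. By bond order is meant the Wiberg bond order in the IAO basis, by charge the IAO charge, at B3LYP-D3(BJ)/def2-SVP. In the calculation, the transition state is early in all seven members.

How much charge does N2, the atom of the cyano group that receives the new bond from N5, carry in each member? The two groups that stand apart as drawn show N2 with a charge of -0.29 e at the transition state of the methyl member and N2 with a charge of -0.28 e at the transition state of the 2-chlorophenyl member. The three rings with one carbon between the substituent and N6's carbon show N2 with a charge of -0.27 e at the transition state of the 3-(trifluoromethyl)phenyl member, N2 with a charge of -0.27 e at the transition state of the 3-chlorophenyl member and N2 with a charge of -0.26 e at the transition state of the 3-nitrophenyl member. The two rings with the substituent across from that carbon show N2 with a charge of -0.27 e at the transition state of the 4-(trifluoromethyl)phenyl member and N2 with a charge of -0.26 e at the transition state of the 4-nitrophenyl member.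

Each member also has two distances to read as a pair. The optimised structures of the two groups that stand apart as drawn have 1.85 Å for N6-C1 and 2.35 Å for N5-N2 at the transition state of the methyl member, and 1.85 Å for N6-C1 and 2.28 Å for N5-N2 at the transition state of the 2-chlorophenyl member. The three members of the next set have 1.88 Å for N6-C1 and 2.20 Å for N5-N2 at the transition state of the 3-(trifluoromethyl)phenyl member, 1.88 Å for N6-C1 and 2.21 Å for N5-N2 at the transition state of the 3-chlorophenyl member, and 1.88 Å for N6-C1 and 2.19 Å for N5-N2 at the transition state of the 3-nitrophenyl member. The remaining two have 1.88 Å for N6-C1 and 2.19 Å for N5-N2 at the transition state of the 4-(trifluoromethyl)phenyl member, and 1.89 Å for N6-C1 and 2.17 Å for N5-N2 at the transition state of the 4-nitrophenyl member.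

And the N5-N2 distance at the transition state: does it go along with the barrier here?

Among the seven members, in every pair that differs in both, the lower barrier in electronic energy above the separated molecules at ωB97M-V/def2-TZVP//B3LYP-D3(BJ)/def2-SVP in the gas phase goes with the longer N5-N2 distance at the transition state.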